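The two reactants are the allene `[CH2:5]=[C:3]=[CH:9]C` and the amide `C[C:2]([NH2:8])=O`. In the allene, C9 carries a methyl group and one hydrogen, C3 is the middle carbon, and C5 is the unsubstituted end that bears H5. In the amide, C2 carries a methyl group, the carbonyl oxygen and the amino nitrogen N8. The products are the ketone `[CH:5]#[C:3][CH:9](C)[C:2](C)=O` and ammonia, `[NH3:8]`. Four bonds are exchanged: C2-C9 forms, N8-H5 forms, C2-N8 breaks and C5-H5 breaks. As drawn, C5-C3 becomes a triple bond, and C9-C3 drops to a single bond. The reacting atoms C2, C9, C3, C5, H5 and N8 close a ring of six atoms at the transition state.

What would one expect from these structures alone? The forecaster reasoned that the attack of C9 on the carbonyl carbon should open the process. It thought that the amide carbon would be a poor electrophile, and that the nitrogen lone pair would be the cause. The forecaster judged that H5 would be a non-acidic hydrogen and that N8 would be a weak base while still attached to C2. Only after the new carbon-carbon bond had largely formed would the nitrogen be able to take up H5 and to leave, the forecaster argued. It therefore expected the carbon-carbon bond to change ahead of the N-H bond, and it expected a path through a single transition state that would run in two stages. The forecaster thought that the amide would have to be largely taken apart before the energy turns, so the transition state should be late. With a poor nucleophile, a poor electrophile and a strong bond to break, the barrier should be very high in the forecaster's view.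

Two conventions come before the path itself: barriers are counted from the complex of the two partners; unless something else is named they are given in electronic energy, in the gas phase, at B3LYP-D3(BJ)/def2-SVP. In addition, bond orders are Wiberg bond orders in the IAO basis and charges are IAO charges.

At the reactant end the thing to look at is where H5 and C9 stand relative to the amide: 1% into the stretch of the path in which the bonds change, the electronic energy at B3LYP-D3(BJ)/def2-SVP in the gas phase stands at 21.2 kcal/mol above the complex of the two partners; C2-C9 is 2.56 Å long (bond order 0.04), N8-H5 is 2.02 Å long (0.03), C2-N8 is 1.41 Å long (1.11), C5-H5 is 1.10 Å long (0.88). The next question is where the top of the profile lies. The calculation gives a 58.2 kcal/mol barrier in electronic energy above the complex of the two partners at B3LYP-D3(BJ)/def2-SVP in the gas phase, and beside it a 62.8 kcal/mol barrier in electronic energy above the complex of the two partners at ωB97M-V/def2-TZVP//B3LYP-D3(BJ)/def2-SVP in the gas phase. On the height: the blind forecast of 54.0 kcal/mol for the barrier in electronic energy above the complex of the two partners at B3LYP-D3(BJ)/def2-SVP in the gas phase came out 4.2 kcal/mol too low. As for its place on the path, the transition state comes at 32% of the stretch of the path in which the bonds change. On the position: the blind forecast that the transition state would be late does not hold: judged by how far the bond changes have come, the transition state is central.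

Beyond the top, attention turns to the hydrogen between C5 and N8 and to the two bonds at C2: 49% into the stretch of the path in which the bonds change, the electronic energy at B3LYP-D3(BJ)/def2-SVP in the gas phase stands at 54.4 kcal/mol above the complex of the two partners; C2-C9 is 2.02 Å long (bond order 0.54), N8-H5 is 1.05 Å long (0.79), C2-N8 is 1.64 Å long (0.68), C5-H5 is 1.90 Å long (0.08).

Do the bonds change one after the other? For the hydrogen, the calculation finds that along the path C5-H5 and N8-H5 change together. For the leaving nitrogen, along the path C2-N8 lags behind N8-H5. On the sequence of carbon-carbon and N-H bond formation: the blind forecast that C2-C9 would change before N8-H5 along the path stays open: the calculation does not settle it. On the shape of the path: the forecast that the path would run in two stages does not hold: the path has a single stage.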